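Start at the reactant end of the path, before any bond has started to change. The molecule there is `CO[C:9]1=[CH:10][C@@H:2]2[C:5](=O)[O:11][C@H:3]1[C:7](C)=[C:1]2C`, and the step as drawn is `CO[C:9]1=[CH:10][C@@H:2]2[C:5](=O)[O:11][C@H:3]1[C:7](C)=[C:1]2C>>CO[c:9]1[cH:10][cH:2][c:1](C)[c:7](C)[cH:3]1.O=[C:5]=[O:11]`. As drawn, from left to right, this step is a retro-Diels-Alder loss of carbon dioxide from the bicyclic adduct of a 2-pyrone and an alkyne.

The reactant is a bicycle with two bridgehead carbons, C2 and C3, each of which carries one hydrogen. Three bridges of two atoms each join them, and any two of these bridges close a six-membered ring through the bridgeheads. In the first bridge, C10 and C9 are joined by a double bond: C10 is bonded to C2 and bears a hydrogen, while C9 is bonded to C3 and bears the methoxy group. In the second bridge, C1 and C7 are joined by a double bond, with C1 bonded to C2 and C7 bonded to C3, and each of these two carbons bears a methyl group. The third bridge is the lactone link: C5, which carries the carbonyl oxygen, is bonded to C2, and O11 is bonded to C3.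

The surroundings of the two bridgeheads differ as drawn. C3 has the methoxy-bearing C9 and the methyl-bearing C7 as neighbours in the carbon ring, whereas C2 has the hydrogen-bearing C10 and the methyl-bearing C1.

Two bonds break in this step, C2-C5 and C3-O11, and they are the two links that tie the third bridge to the bridgeheads. No bond forms between atoms that are unbonded in the reactant. C5 and O11 stay bonded to each other, O11-C5 rises to a double bond, and these two atoms leave with the carbonyl oxygen as carbon dioxide, `O=C=O`.

The six carbons that remain, C1, C2, C10, C9, C3 and C7, are the ring of `CO[c:9]1[cH:10][cH:2][c:1](C)[c:7](C)[cH:3]1`, a benzene ring. The methoxy group stays on C9, the methyl groups stay on the neighbouring carbons C1 and C7, and the methyl group on C1 stands opposite the methoxy group across the ring. C2-C10, C2-C1, C9-C3 and C3-C7 are single bonds in the reactant and gain double-bond character. C10-C9 and C1-C7 are double bonds in the reactant and end as bonds of the benzene ring.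

A bond's progress is the share made of its change in Wiberg bond order from end to end of the path; the energies, electronic, in the gas phase, at B3LYP-D3(BJ)/def2-SVP, count from the minimum at the reactant end of the path. The step has a barrier of 17.3 kcal/mol and a reaction energy of -48.6 kcal/mol. The saddle point in numbers: C2-C5 1.72 Å (bond order 0.68) and C3-O11 1.97 Å (bond order 0.43). The 372 steps of its class, computed alike, have a median of 39% for how far the two breaking bonds have come at the saddle point, and eight of ten lie between 36% and 41%; here it is 39% on the mean: this step lies inside that span. Cut in two at their median reaction energy, -53.4 kcal/mol, these steps stand so: the more downhill half has its saddle points at a median of 39%, the other half at 39%: within a point of each other: in this class the two halves do not part; this step is of the less downhill half. Three classes computed alike, in the order of their median reaction energies, each with that median and with the median of how far the bonds have come at its saddle points: this step's own class, 372 steps: -53.4 kcal/mol, 39%; 65 steps of the kind a 1,3-shift of boron from carbon to oxygen in an alpha-boryl ketone: -15.1 kcal/mol, 51%; 709 steps of the kind an electrocyclic ring opening of a cyclobutenone to a vinylketene: -1.0 kcal/mol, 59%. Over the steps of this step's class the bond in C2-C5's place is the further along at the saddle point in 0 of every 100, the one in C3-O11's place in 83; in 17 the two are level or no call can be made; in this step C3-O11 is the further along. Eight of ten or more of the steps of this step's class keep within 3 points of its median; allow for as much on a next step of the class.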